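Question: for the step `Brc1ccc([C:6]([CH:8]=[C:1]=[O:5])=[O:4])cc1.C[C:7]#[CH:2]>>C[c:7]1[c:1](=[O:5])[cH:8][c:6](-c2ccc(Br)cc2)[o:4][cH:2]1`, how high is the barrier and what does the transition state look like?

The forecaster could see the structures, the bonds that change, the level, the medium and the question; it could see no number of the calculation. As drawn, from left to right, this step is a [4+2] cycloaddition of an alpha-oxoketene with an alkyne to a 4H-pyran-4-one. Partner A is `[O:5]=[C:1]=[CH:8][C:6](=[O:4])c1ccc(Br)cc1`, which bears C1, O4, O5, C6 and C8, and partner B is `[CH:2]#[C:7]C`, which bears C2 and C7.

In partner A the aryl ring with its bromine stands on C6, which carries O4 as a carbonyl oxygen. C8 bears one hydrogen and links C6 to C1, and C1 is the ketene carbon with O5 on it. In partner B the methyl group stands on C7, and C2 is the alkyne carbon that bears the hydrogen. Two bonds form, O4-C2 and C1-C7. The product as drawn holds a six-membered ring with one oxygen in it. In the drawing C6-C8 rises to a double bond, while O4-C6 and C8-C1 each drop to a single bond and C2-C7 drops from a triple to a double bond.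

The forecaster reasoned that C1 would be the most electrophilic site of the chain from O4 to C1. It reasoned, probably mistakenly, that C7 should be the more nucleophilic alkyne end because the methyl group would relieve the positive character building there; such relief normally makes the terminal carbon, C2, the more nucleophilic end. The forecaster expected C1-C7 to be well advanced at the transition state, and it expected O4-C2 to lag with O4 only starting to swing toward C2. The forecaster expected a very exothermic step from two strong new bonds, and it concluded that the transition state should lie early. The forecaster reasoned that an alkyne would be a poorer partner than an alkene and that the step would cost translational and rotational freedom. It concluded that both should weigh on the free-energy barrier.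

The answer starts with the shape of the path. Along the path the bonds change in one stage, and the saddle point has a single imaginary frequency of 422i cm-1.

The first length to ask about is the new bond at the ketene carbon. The optimised structure has C1-C7 at 2.09 Å at the transition state. The forecast of 2.12 Å for C1-C7 came out 0.03 Å too long, which counts as a hit.

The oxygen end of the pair shows O4-C2 at 2.19 Å, and the forecast of 2.60 Å for O4-C2 came out 0.41 Å too long. For scale, the computed path ends with C1-C7 at 1.48 Å at the product end of the path and O4-C2 at 1.35 Å. The motion across the saddle point has its own measure: of the stretching of the two forming bonds in the imaginary mode, C1-C7 makes up 75%.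

Bond orders come next. Charges are IAO charges and bond orders are Wiberg bond orders in the IAO basis, at B3LYP-D3(BJ)/def2-SVP. The bond order of O4-C2 at the transition state, 0.19, is smaller than that of C1-C7, 0.33. Within partner A the saddle point has a C6-C8 bond order of 1.22 at the transition state, an O4-C6 bond order of 1.57 and a C8-C1 bond order of 1.44. In partner B the alkyne carbons show a C2-C7 bond order of 2.45.

How far have the two new bonds come? O4-C2 has covered 17% of the way to its product bond order, and C1-C7 has covered 32% of the way to its product bond order. The two forming bonds have made 24% of their change in bond order on average. The blind forecast that the transition state would be early holds: this is an early transition state.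

The frontier orbitals of the two partners are the next thing to read. The gap from the HOMO of partner B to the LUMO of partner A at B3LYP-D3(BJ)/def2-SVP, 5.2 eV, is smaller than the gap from the HOMO of partner A to the LUMO of partner B at B3LYP-D3(BJ)/def2-SVP, 8.3 eV.

Energies close the answer. Barriers are counted from the separated molecules; unless something else is named they are given in free energy (low modes after Grimme, 1 M), in the gas phase, at ωB97M-V/def2-TZVP//B3LYP-D3(BJ)/def2-SVP. For the step as a whole the calculation gives a -38.8 kcal/mol reaction energy in free energy (low modes after Grimme, 1 M) between the separate, relaxed molecules of the two sides at ωB97M-V/def2-TZVP//B3LYP-D3(BJ)/def2-SVP in the gas phase. At the saddle point, the electronic distortion energy of partner A at B3LYP-D3(BJ)/def2-SVP in the gas phase, 18.4 kcal/mol, is larger than that of partner B, 11.5 kcal/mol. Set against these stands an electronic interaction energy of -13.7 kcal/mol between the two distorted partners at the transition state at B3LYP-D3(BJ)/def2-SVP in the gas phase. The step faces a barrier in electronic energy above the separated molecules at B3LYP-D3(BJ)/def2-SVP in the gas phase that comes to 16.3 kcal/mol.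

The medium enters next. Going from the gas phase to the SMD (solvation model based on density) continuum model of toluene at B3LYP-D3(BJ)/def2-SVP, in electronic energy, raises the barrier, counted from the separated molecules, by 2.0 kcal/mol. Going from the gas phase to the SMD (solvation model based on density) continuum model of acetonitrile at B3LYP-D3(BJ)/def2-SVP, in electronic energy, raises the barrier, counted from the separated molecules, by 3.5 kcal/mol.

The last question is the height of the barrier. With the saddle point and the minima on both sides kept as optimised at B3LYP-D3(BJ)/def2-SVP, the barrier in free energy (low modes after Grimme, 1 M) above the separated molecules in the gas phase comes to 27.7 kcal/mol at B3LYP-D3(BJ)/def2-SVP, 26.0 kcal/mol at B3LYP-D3(BJ)/6-31G(d), 31.5 kcal/mol at B3LYP-D3(BJ)/def2-TZVP, 32.6 kcal/mol at M06-2X/6-31G(d) and 35.9 kcal/mol at ωB97M-V/def2-TZVP. The blind forecast of 27.0 kcal/mol for the barrier in free energy (low modes after Grimme, 1 M) above the separated molecules at ωB97M-V/def2-TZVP//B3LYP-D3(BJ)/def2-SVP in the gas phase came out 8.9 kcal/mol too low.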